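What could the forecaster see, and what not? It could see the two structures of one step and the bonds that change, and it could see no energy, no length and no bond order. The step as drawn is `C[C:5](C)(/[CH:1]=[CH:7]/c1cccc([N+](=O)[O-])c1)[S:8][C:2]#[N:3]>>C[C:5](C)=[CH:1][C@@H:7](c1cccc([N+](=O)[O-])c1)[N:3]=[C:2]=[S:8]`. As drawn, from left to right, this step is a [3,3]-sigmatropic rearrangement of an allylic cyanate or thiocyanate to an isocyanate or isothiocyanate.

What does the drawing itself settle? S8-C5 breaks and N3-C7 forms. C1-C7 drops to a single bond, C5-C1 rises to a double bond, and C2-S8 rises to a double bond. The link between C2 and N3 is drawn triple on the left and double on the right. C5 carries two methyl groups, and C7 carries a phenyl ring with a nitro group in the meta position. What the drawing leaves open is how high the climb is, how long the two bonds are at the top, and what the top looks like.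

The forecaster expected one cyclic step with no charged intermediates. It reasoned that the tertiary carbon C5 should already weaken the bond to S8. The forecaster thought positive character would build on C7 with the sulfur-carbon bond loosening ahead of the nitrogen-carbon bond. The aryl ring should stabilize that, and the meta-nitro group should slightly counteract it. From these points the forecaster inferred a figure for the barrier. For the geometry, the breaking bond should be long and soft at the top, and the forming bond should stay some way from its final length. The forecaster argued that the tertiary centre should push bond breaking ahead of bond formation. It expected substantial progress on both bonds, and it concluded that the transition state would be central.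

Now the energies, and what they refer to. Here the level is ωB97M-V/def2-TZVP//B3LYP-D3(BJ)/def2-SVP in the gas phase, energies are told in electronic energy and a barrier is measured from the minimum at the reactant end of the path, save where something else is named. How do the two ends of the path compare? The step has a reaction energy that comes to -1.2 kcal/mol in electronic energy between the minima at the two ends of the path at ωB97M-V/def2-TZVP//B3LYP-D3(BJ)/def2-SVP in the gas phase. And how high is the climb between them? In the calculation it is a 23.7 kcal/mol barrier in electronic energy above the minimum at the reactant end of the path at ωB97M-V/def2-TZVP//B3LYP-D3(BJ)/def2-SVP in the gas phase. The blind forecast of 26.0 kcal/mol for the barrier in electronic energy above the minimum at the reactant end of the path at ωB97M-V/def2-TZVP//B3LYP-D3(BJ)/def2-SVP in the gas phase lies 2.3 kcal/mol over the calculated value.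

What moves at the top of the path? The optimised transition state has a single imaginary frequency of 176i cm-1, and its reacting atoms form a ring of six atoms. Of the stretching of the two forming and breaking bonds in the imaginary mode, N3-C7 makes up 76%.

What of S8-C5? The path starts with S8-C5 measuring 1.92 Å at the reactant end of the path and arrives at S8-C5 measuring 2.98 Å at the transition state. The forecast of 2.50 Å for S8-C5 is 0.48 Å shorter than the calculated value.

Now N3-C7, taken from the other end. The path finishes with N3-C7 measuring 1.45 Å at the product end of the path, and the saddle point has N3-C7 measuring 2.17 Å at the transition state. The forecast of 2.20 Å for N3-C7 is 0.03 Å longer than the calculated value and counts as a hit.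

Lengths are one ruler, and a second one needs defining. The charges are IAO charges and the bond orders are of Wiberg's kind, in the IAO basis, at B3LYP-D3(BJ)/def2-SVP. The saddle point carries a bond order of 0.29 for N3-C7 at the transition state and a bond order of 0.13 for S8-C5. The carbon chain shows a bond order of 1.56 for C5-C1 and a bond order of 1.32 for C1-C7. Where does that put each bond along its own change? S8-C5 has made 85% of its change in bond order, and N3-C7 has made 29% of its change in bond order. S8-C5 is further along than N3-C7 at the transition state. The two forming and breaking bonds have made 57% of their change in bond order on average at the transition state, with a synchronicity of 0.51 at the transition state. The blind forecast that the transition state would be central holds: the saddle point is central.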